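Let us begin with what the forecaster could see, and what it could not. It had the structures and the list of bonds that change, and it had no number from the calculation. On the board we write the step: `C1COC([C:9](/[CH:3]=[CH:8]/COC[CH:1]=[CH2:2])=[CH2:6])O1>>C1COC([C:9]2=[CH:3][C@H:8]3COC[C@@H:1]3[CH2:2][CH2:6]2)O1`. The step drawn here, read from left to right, is an intramolecular Diels-Alder reaction.

We read the left side slowly. C6, C9, C3 and C8 make a chain of four carbons, with double bonds between C9 and C6 and between C3 and C8. C9 also carries a cyclic acetal, a five-membered ring with two oxygens. A tether of three atoms, a methylene, an oxygen and a methylene, links C8 to C1, and C1 is doubly bonded to the terminal carbon C2. On the right, C8-C1 and C6-C2 form. C3-C9 rises to a double bond, and C8-C3, C9-C6 and C1-C2 each drop to a single bond. The product has a six-membered carbocycle fused to a five-membered ring that holds the ether oxygen.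

The forecaster reasoned that neither the plain terminal alkene nor the acetal would polarize the forming bonds strongly. It expected a barrier like that of a plain diene adding to a plain alkene. It expected a small surcharge for turning the diene s-cis and folding the tether, and it expected another for the trans ring fusion. The forecaster argued that the short tether should hold C8-C1 close and make that bond the more advanced one. It reasoned that C6-C2 should lag, since its two unsubstituted methylene ends can swing apart. The forecaster concluded that both bonds would still be long and the ring only partly developed at the saddle point. It concluded that the transition state should sit midway along the path, a central one.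

Now we open the calculation. The saddle point carries a single imaginary frequency of 464i cm-1. We look at the tethered bond and find C8-C1 measuring 2.20 Å at the transition state; the forecast of 2.18 Å for C8-C1 came out 0.02 Å too short, which counts as a hit. The other new bond comes with C6-C2 measuring 2.31 Å, and the forecast of 2.35 Å for C6-C2 came out 0.04 Å too long, which counts as a hit. For scale, the path ends with C8-C1 measuring 1.53 Å at the product end of the path and C6-C2 measuring 1.54 Å.

How far have the bonds come? Bond orders are Wiberg bond orders in the IAO basis and charges are IAO charges, at B3LYP-D3(BJ)/def2-SVP. The new bonds stand at C8-C1 with a bond order of 0.33 at the transition state and C6-C2 with a bond order of 0.35. Along the chain of four carbons we read C3-C9 with a bond order of 1.34, C8-C3 with a bond order of 1.49 and C9-C6 with a bond order of 1.51. The terminal alkene keeps C1-C2 with a bond order of 1.54. The two forming bonds have made 35% of their change in bond order on average, and the calculation assigns a synchronicity of 0.99 at the transition state. Looking at the mode, of the stretching of the two forming bonds in the imaginary mode, C8-C1 makes up 42%. Along the path the bonds change in one stage. As for where the saddle point sits on the path, the blind forecast that the transition state would be central does not hold: this is an early transition state.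

Energies come next, and we fix their convention: unless something else is named, an energy here is an electronic energy at ωB97M-V/def2-TZVP on geometries from B3LYP-D3(BJ)/def2-SVP in the gas phase, and a barrier is counted from the minimum at the reactant end of the path. For the overall step we have a reaction energy in electronic energy between the minima at the two ends of the path at ωB97M-V/def2-TZVP//B3LYP-D3(BJ)/def2-SVP in the gas phase that comes to -41.9 kcal/mol. And a surrounding medium? Going from the gas phase to the SMD (solvation model based on density) continuum model of acetonitrile at B3LYP-D3(BJ)/def2-SVP, in electronic energy, moves the barrier, counted from the reactant at its lowest located minimum, by 0.5 kcal/mol, which counts as about the same. Going from the gas phase to the SMD (solvation model based on density) continuum model of toluene at B3LYP-D3(BJ)/def2-SVP, in electronic energy, moves the barrier, counted from the reactant at its lowest located minimum, by 0.3 kcal/mol, which counts as about the same. Now the climb itself: with the saddle point and the minima on both sides kept as optimised at B3LYP-D3(BJ)/def2-SVP, the barrier in electronic energy above the minimum at the reactant end of the path in the gas phase comes to 17.8 kcal/mol at B3LYP-D3(BJ)/def2-SVP, 17.6 kcal/mol at B3LYP-D3(BJ)/6-31G(d), 21.1 kcal/mol at M06-2X/6-311+G(d,p), 16.6 kcal/mol at PBE0-D3(BJ)/def2-TZVP and 22.7 kcal/mol at ωB97M-V/def2-TZVP. The blind forecast of 25.0 kcal/mol for the barrier in electronic energy above the minimum at the reactant end of the path at ωB97M-V/def2-TZVP//B3LYP-D3(BJ)/def2-SVP in the gas phase came out 2.3 kcal/mol too high.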